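In the reaction `CN1[CH2:8][CH:6]=[C:9](C[Si](C)(C)C)[CH2:7]1>>Cn1[cH:8][cH:6][c:9](C[Si](C)(C)C)[cH:7]1.[H][H]`, a methyl group sits on the ring nitrogen of the reactant and a trimethylsilylmethyl group sits on C9, one end of the ring's carbon-carbon double bond. The step drawn here, read from left to right, is a loss of dihydrogen from a five-membered ring (a 1,4-elimination across the ring). The reactant is a five-membered ring of one nitrogen and four carbons, read round as nitrogen, C8, C6, C9, C7 and back to nitrogen. C8 and C7 are the two methylene carbons of the ring, and each is bonded to the ring nitrogen. C8 carries H8 and a second hydrogen; C7 carries H7 and a second hydrogen. Between these two carbons lies the double bond C6-C9. C6 bears one hydrogen, and C9 bears the substituent and no hydrogen. The two methylene carbons differ in their neighbours: C8 is attached to the unsubstituted alkene carbon C6, and C7 to the substituted alkene carbon C9. The silicon atom stands on the methylene carbon attached to C9, outside the ring, and takes no part in the bond changes as drawn. Three bonds involve the departing hydrogens: H8-C8 breaks, C7-H7 breaks, and H8-H7 forms. In the ring, C8-C6 rises to a double bond, C9-C7 rises to a double bond, and C6-C9 drops to a single bond. What is new in the products is a ring with two carbon-carbon double bonds, with C8 and C7 each bearing one hydrogen, beside a molecule of dihydrogen. The geometries come from B3LYP-D3(BJ)/def2-SVP; the barriers, electronic energies in the gas phase, count from the reactant at its lowest located minimum. -1.9 kcal/mol: by so much this step's barrier moves from B3LYP/def2-SVP, 47.4 kcal/mol, to B3LYP-D3(BJ)/def2-SVP, 45.5 kcal/mol. That move has a median of -1.5 kcal/mol in its class (149 steps computed alike) and runs from -2.1 kcal/mol to -0.9 kcal/mol in eight of ten: this step lies inside that span. For a next step of this class computed alike: add the class's median to the barrier at B3LYP/def2-SVP and allow for 0.6 kcal/mol: so near the sum came to the barrier at B3LYP-D3(BJ)/def2-SVP in eight of ten or more of these steps. Held against this step: the sum, 45.9 kcal/mol, lies 0.4 kcal/mol from the barrier at B3LYP-D3(BJ)/def2-SVP, 45.5 kcal/mol: inside the allowance.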